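Exam question: for the step `C[C:5](=[O:4])/[C:8](C)=[C:6](/C)[CH3:9]>>C/[C:5]([OH:4])=[C:8](\C)[C:6](C)=[CH2:9]`, how high is the barrier, and what is the reaction energy, at each level of theory on one set of geometries?

Start at the reacting atoms. C5 carries a methyl group and the carbonyl oxygen O4, and it is bonded to C8. C8 carries a methyl group and a double bond to C6. C6 carries two methyl groups, and C9 is the carbon of one of them; H9 is a hydrogen on C9. Across the arrow the former H9 stands on O4, so the H9-O4 bond forms and the H9-C9 bond breaks. In the same step C5-O4 drops to a single bond, C8-C5 rises to a double bond, C6-C8 drops to a single bond and C9-C6 rises to a double bond.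

The step drawn here, read from left to right, is a [1,5] sigmatropic shift of hydrogen from a methyl group, cis to the carbonyl group, to the oxygen of an enone or enal, giving a dienol.

The saddle point and the minima on both sides were optimised at B3LYP-D3(BJ)/def2-SVP, and each other level here is a single point on those geometries. How high is the barrier at the level of the geometry? What do the other levels make of it, and what reaction energy goes with each?

Unless something else is named, an energy here is an electronic energy at B3LYP-D3(BJ)/def2-SVP in the gas phase, and a barrier is counted from the minimum at the reactant end of the path. The answer opens at the geometry's own level, where the calculation finds a barrier of 26.2 kcal/mol in electronic energy above the minimum at the reactant end of the path at B3LYP-D3(BJ)/def2-SVP in the gas phase. Beside this barrier stands a reaction energy in electronic energy between the minima at the two ends of the path at B3LYP-D3(BJ)/def2-SVP in the gas phase that comes to 10.7 kcal/mol.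

What happens when the density functional stays and the basis set changes? The single point at B3LYP-D3(BJ)/6-31G(d) places the step at a barrier of 29.9 kcal/mol in electronic energy above the minimum at the reactant end of the path at B3LYP-D3(BJ)/6-31G(d)//B3LYP-D3(BJ)/def2-SVP in the gas phase. For the two ends of the path it yields a reaction energy in electronic energy between the minima at the two ends of the path at B3LYP-D3(BJ)/6-31G(d)//B3LYP-D3(BJ)/def2-SVP in the gas phase that comes to 14.5 kcal/mol. Set against B3LYP-D3(BJ)/def2-SVP, B3LYP-D3(BJ)/6-31G(d)//B3LYP-D3(BJ)/def2-SVP raises the barrier, counted from the minimum at the reactant end of the path, by 3.7 kcal/mol, both in electronic energy in the gas phase.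

The other basis set under this density functional comes next, with a barrier of 27.1 kcal/mol in electronic energy above the minimum at the reactant end of the path at B3LYP-D3(BJ)/def2-TZVP//B3LYP-D3(BJ)/def2-SVP in the gas phase. The ends of the path now stand apart by a reaction energy in electronic energy between the minima at the two ends of the path at B3LYP-D3(BJ)/def2-TZVP//B3LYP-D3(BJ)/def2-SVP in the gas phase that comes to 9.5 kcal/mol. Set against B3LYP-D3(BJ)/def2-SVP, B3LYP-D3(BJ)/def2-TZVP//B3LYP-D3(BJ)/def2-SVP moves the barrier, counted from the minimum at the reactant end of the path, by 0.9 kcal/mol, which counts as about the same, both in electronic energy in the gas phase.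

What of a second density functional on the same structures? The calculation at M06-2X/6-31G(d) arrives at a barrier of 31.4 kcal/mol in electronic energy above the minimum at the reactant end of the path at M06-2X/6-31G(d)//B3LYP-D3(BJ)/def2-SVP in the gas phase. Its figure for the two ends is a reaction energy in electronic energy between the minima at the two ends of the path at M06-2X/6-31G(d)//B3LYP-D3(BJ)/def2-SVP in the gas phase that comes to 12.7 kcal/mol. Set against B3LYP-D3(BJ)/def2-SVP, M06-2X/6-31G(d)//B3LYP-D3(BJ)/def2-SVP raises the barrier, counted from the minimum at the reactant end of the path, by 5.2 kcal/mol, both in electronic energy in the gas phase.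

With the other basis set, this density functional yields a barrier of 28.4 kcal/mol in electronic energy above the minimum at the reactant end of the path at M06-2X/def2-TZVP//B3LYP-D3(BJ)/def2-SVP in the gas phase. The two ends then stand apart by a reaction energy in electronic energy between the minima at the two ends of the path at M06-2X/def2-TZVP//B3LYP-D3(BJ)/def2-SVP in the gas phase that comes to 7.6 kcal/mol. Set against B3LYP-D3(BJ)/def2-SVP, M06-2X/def2-TZVP//B3LYP-D3(BJ)/def2-SVP raises the barrier, counted from the minimum at the reactant end of the path, by 2.2 kcal/mol, both in electronic energy in the gas phase.

One level remains, and it brings a third density functional. The saddle point there lies at a barrier of 28.9 kcal/mol in electronic energy above the minimum at the reactant end of the path at ωB97M-V/def2-TZVP//B3LYP-D3(BJ)/def2-SVP in the gas phase. The two ends come with a reaction energy in electronic energy between the minima at the two ends of the path at ωB97M-V/def2-TZVP//B3LYP-D3(BJ)/def2-SVP in the gas phase that comes to 9.1 kcal/mol. Set against B3LYP-D3(BJ)/def2-SVP, ωB97M-V/def2-TZVP//B3LYP-D3(BJ)/def2-SVP raises the barrier, counted from the minimum at the reactant end of the path, by 2.7 kcal/mol, both in electronic energy in the gas phase.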